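How far along its path does the saddle point lie in `COc1cccc([C:5](=O)[C@@:4]2(C)[CH:7]=[CH:8][CH:3]=[CH:2]2)c1>>COc1cccc([C:5](=O)[C@@H:7]2[C:4](C)=[CH:2][CH:3]=[CH:8]2)c1`, and does that place go with the other steps of its class?

Start with the bonds that have to be made and broken: C5-C7 forms and C5-C4 breaks. As drawn, from left to right, this step is a [1,5]-sigmatropic shift of an acyl group around a cyclopentadiene ring. Now let us go through the structures atom by atom, as you can with a pencil.

The reactant, `COc1cccc([C:5](=O)[C:4]2(C)[CH:7]=[CH:8][CH:3]=[CH:2]2)c1`, has a five-membered ring made of C4, C7, C8, C3 and C2. C4 is the one ring carbon outside the double bonds, and it has no hydrogen. Its ring neighbours are C7 and C2, and its other two substituents are a methyl group and an acyl group. C5 is the carbonyl carbon of that acyl group. It carries the carbonyl oxygen and a benzene ring, and that benzene ring has a methoxy group meta to the carbonyl. C7, C8, C3 and C2 each carry one hydrogen. The ring double bonds are C7-C8 and C3-C2, and C8-C3 joins them as a single bond.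

Now the product, `COc1cccc([C:5](=O)[C@H:7]2[CH:8]=[CH:3][CH:2]=[C:4]2C)c1`. C5 stands on C7, a ring neighbour of its old partner C4, and it still carries its oxygen and its methoxy-substituted benzene ring. C7 keeps its hydrogen and is now the one ring carbon outside the double bonds. The methyl group stays on C4, which has become a ring carbon of a double bond and still has no hydrogen.

The ring bonds change with the move of the acyl group. C4-C2 rises to a double bond and C8-C3 rises to a double bond. C7-C8 drops to a single bond and C3-C2 drops to a single bond. Only the product has a stereocentre, C7; the stereo mark on C4 in the reactant comes from the labels alone, as its two ring branches are identical. So the ring of the product is again a cyclopentadiene, now with a methyl group on a double bond and the acyl group on the carbon next to it.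

At B3LYP-D3(BJ)/def2-SVP in the gas phase: electronic energies, counted from the minimum at the reactant end of the path; a bond's progress is the share made of its change in Wiberg bond order between the path's two ends. This step's barrier is 23.0 kcal/mol and its reaction energy -5.9 kcal/mol. At the saddle point C5-C7 measures 2.00 Å (bond order 0.37) and C5-C4 measures 1.97 Å (bond order 0.40). On the mean the two forming and breaking bonds have come 48% of their way at the saddle point; the 97 steps of its class computed alike show a median of 50%, eight of ten between 48% and 52%: this step lies at the lower edge of that span, within a point of its end. Cut in two at their median reaction energy, -1.7 kcal/mol, these steps stand so: the half with the lower reaction energies has its saddle points at a median of 49%, the other half at 50%: within a point of each other: in this class the two halves do not part; this step is of the half with the lower reaction energies. Over 116 classes computed alike the classes' saddle points lie at a median of 27% in the most downhill third of the classes, by their median reaction energies (-107.7 kcal/mol to -31.9 kcal/mol), of 40% in the middle third and of 51% in the third at the uphill end (-6.0 kcal/mol to +37.8 kcal/mol); this step's class, at -1.7 kcal/mol, stands in the last third; for related steps textbooks know this direction, the more downhill the earlier the saddle point, as the Hammond postulate. Eight of ten or more of the steps of this step's class keep within 2 points of its median; allow for as much on a next step of the class.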